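Six reacting atoms form the ring at the transition state, and that ring is where I begin. Four of them belong to the diene `CO[C:1]([CH:9]=[CH2:7])=[CH2:2]`. They run C2, C1, C9, C7, with the methoxy group on C1. The other two belong to the alkene `N#C[C:3](C#N)=[CH2:4]`. C3 carries both cyano groups, and C4 is a methylene end. C2 and C7 are the two ends of the diene. Each end must bond to one alkene carbon. That allows two pairings, and I draw them one at a time.

The para path pairs C7 with C3 and C2 with C4: `CO[C:1]([CH:9]=[CH2:7])=[CH2:2].N#C[C:3](C#N)=[CH2:4]>>CO[C:1]1=[CH:9][CH2:7][C:3](C#N)(C#N)[CH2:4][CH2:2]1`. C7-C3 forms. C2-C4 forms. In this six-membered ring, two ring atoms separate C1 from C3 on each side.

The meta path swaps the partners: `CO[C:1]([CH:9]=[CH2:7])=[CH2:2].N#C[C:3](C#N)=[CH2:4]>>CO[C:1]1=[CH:9][CH2:7][CH2:4][C:3](C#N)(C#N)[CH2:2]1`. C7-C4 forms. C2-C3 forms. In this six-membered ring, C2 lies between C1 and C3.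

The remaining bond changes are common to both drawings. C9-C1 rises to a double bond. C7-C9 drops to a single bond. C1-C2 drops to a single bond. C3-C4 drops to a single bond. C1 keeps its methoxy group in both products, and C3 keeps both cyano groups. The new bonds are what separate the two paths, and I commit to that as the fork.

Three things are open. How far have the forming bonds come at each transition state? Which of the two has come further on each path? How high is each barrier? I stay with the bonds for now, and I need a yardstick for them. The bond orders are of Wiberg's kind, in the IAO basis and the charges are IAO charges, at B3LYP-D3(BJ)/def2-SVP.

I walk the para path to its saddle point. The two forming bonds have made 27% of their change in bond order on average at the para transition state. Which of the pair has come further? At the para transition state, C7-C3 is less advanced than C2-C4.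

Now the meta path, with the same two questions. The two forming bonds have made 35% of their change in bond order on average at the meta transition state. And the pair of bonds here? At the meta transition state, C7-C4 is further along than C2-C3. Where do these two saddle points stand along their paths? The transition state is early in both paths.

Now the barriers. I fix the setting before I name any energy. The setting, unless another is named: electronic energy, ωB97M-V/def2-TZVP//B3LYP-D3(BJ)/def2-SVP, the gas phase, with a barrier measured from the separated molecules. I set the two paths side by side, and going from the meta path to the para path lowers the barrier in electronic energy above the separated molecules at ωB97M-V/def2-TZVP//B3LYP-D3(BJ)/def2-SVP in the gas phase by 4.5 kcal/mol, from 14.6 kcal/mol to 10.1 kcal/mol. With both barriers in hand, the para path is favoured over the meta path, of the paths computed.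

Where do the two transition states differ? I go one quantity at a time. How evenly do the two forming bonds share the work? In the calculation, the synchronicity at the meta transition state, 0.52, is larger than that at the para transition state, 0.31.

Next I look at the two ends of the diene. At one end, the charge on C7 at the para transition state, -0.21 e, is more positive than that at the meta transition state, -0.24 e. At the other end, the charge on C2 at the meta transition state, -0.31 e, and that at the para transition state, -0.30 e, are about the same.

Then the alkene carbons, path by path. The para saddle point has C3 with a charge of -0.16 e at the para transition state and C4 with a charge of -0.20 e. The meta saddle point has C3 with a charge of -0.11 e at the meta transition state and C4 with a charge of -0.22 e.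

What about the two ring products? The reaction energy in electronic energy between the separate, relaxed molecules of the two sides at ωB97M-V/def2-TZVP//B3LYP-D3(BJ)/def2-SVP in the gas phase on the meta path, -47.8 kcal/mol, and that on the para path, -48.6 kcal/mol, are about the same.

I go back to the barriers for one last look. The barrier in electronic energy above the separated molecules at B3LYP-D3(BJ)/def2-SVP in the gas phase on the para path, 2.4 kcal/mol, is lower than that on the meta path, 6.8 kcal/mol.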